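Which bonds have to be made and broken in `COC(=O)Cc1cc[c:8]([N:7]=[N+:9]=[N-:5])[n:2]c1>>COC(=O)Cc1cc[c:8]2[n:7][n:9][n:5][n:2]2c1`? As drawn, from left to right, this step is an azide-tetrazole ring closure. The bond to make is N2-N5, and the drawing shows none broken. The reactant `COC(=O)Cc1cc[c:8]([N:7]=[N+:9]=[N-:5])[n:2]c1` is a pyridine ring with an azide chain on C8, the ring carbon next to the ring nitrogen N2. The chain runs from C8 through N7 and N9 to N5: N7 is attached to the ring, N9 is the central nitrogen with a formal positive charge, and N5 is the end nitrogen with a formal negative charge. On the ring carbon para to C8 stands a methylene group carrying a methyl ester. The product `COC(=O)Cc1cc[c:8]2[n:7][n:9][n:5][n:2]2c1` has a new five-membered ring of C8, N7, N9, N5 and N2, a tetrazole fused to the pyridine ring at the bond between C8 and N2. N2 now bears N5 as a third neighbour, and the formal charges of the azide are gone. C8-N7 gains double-bond character. The geometries come from B3LYP-D3(BJ)/def2-SVP; the barriers, electronic energies in the gas phase, count from the reactant at its lowest located minimum. The barrier of this step: 23.5 kcal/mol at M06-2X/def2-TZVP; 20.0 kcal/mol at ωB97M-V/def2-TZVP; the move, -3.5 kcal/mol. Computed alike, 430 steps of its class show a median move of -3.4 kcal/mol; between -3.6 kcal/mol and -2.9 kcal/mol fall eight of ten moves: this step lies inside that span. Take what M06-2X/def2-TZVP gives for the barrier of a next step computed alike, add the class's median, and the result estimates the ωB97M-V/def2-TZVP barrier within an allowance of 0.5 kcal/mol: in the class itself that held for eight of ten or more of the steps. Taken as it is, this step's barrier at M06-2X/def2-TZVP misses the one at ωB97M-V/def2-TZVP by 3.5 kcal/mol; adding the median gives 20.1 kcal/mol and leaves 0.1 kcal/mol: within the allowance. This step is itself among the 430 steps counted.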